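Two bonds break in `c1cncc([C:3]2(c3cccnc3)[N:9]=[N:5][CH2:7][S:6]2)c1>>c1cncc([C-:3](c2cccnc2)[S+:6]=[CH2:7])c1.[N:9]#[N:5]`: C7-N5 and N9-C3.

The reactant is a five-membered ring with two nitrogens and one sulfur in it. C3 carries two pyridine rings and stays bonded to S6. C7-S6 rises to a double bond, and N5-N9, drawn double in the ring, leaves as the triple bond of `N#N`. The other fragment is `[CH2:7]=[S+:6][C-:3](c1cccnc1)c1cccnc1`, with a formal negative charge on C3 and a formal positive charge on S6.

As drawn, from left to right, this step is a loss of dinitrogen from a 2,5-dihydro-1,3,4-thiadiazole to a reactive thiocarbonyl ylide, which goes on to a thiirane in the Barton-Kellogg olefination.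

How high is the saddle point between the ring and these two fragments, and is that height one number or several? Unless something else is named, an energy here is an electronic energy at ωB97M-V/def2-TZVP on geometries from B3LYP-D3(BJ)/def2-SVP in the gas phase, and a barrier is counted from the reactant at its lowest located minimum. The climb to the saddle point comes out in the calculation as a 24.5 kcal/mol barrier above the reactant at its lowest located minimum, in electronic energy at ωB97M-V/def2-TZVP//B3LYP-D3(BJ)/def2-SVP in the gas phase.

What does each kind of energy beyond the bare electronic energy make of the same saddle point? Zero-point energy comes first, and with it the step has a 22.2 kcal/mol barrier above the reactant at its lowest located minimum, in electronic energy with zero-point energy at ωB97M-V/def2-TZVP//B3LYP-D3(BJ)/def2-SVP in the gas phase. Enthalpy comes next, with a 22.5 kcal/mol barrier above the reactant at its lowest located minimum, in enthalpy at ωB97M-V/def2-TZVP//B3LYP-D3(BJ)/def2-SVP in the gas phase. Free energy then brings a 22.4 kcal/mol barrier above the reactant at its lowest located minimum, in free energy (harmonic, 1 atm) at ωB97M-V/def2-TZVP//B3LYP-D3(BJ)/def2-SVP in the gas phase.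

What happens when the soft vibrations get a treatment of their own? The treatment of low modes after Grimme gives each vibration an entropy between that of a harmonic oscillator and that of a free rotor, the closer to the rotor the softer the vibration, while zero-point energy and enthalpy stay harmonic. On that treatment the step has a 22.0 kcal/mol barrier above the reactant at its lowest located minimum, in free energy (low modes after Grimme, 1 atm) at ωB97M-V/def2-TZVP//B3LYP-D3(BJ)/def2-SVP in the gas phase.

And the standard state? Taken to the other standard state, the harmonic free energy stands at a 22.4 kcal/mol barrier above the reactant at its lowest located minimum, in free energy (harmonic, 1 M) at ωB97M-V/def2-TZVP//B3LYP-D3(BJ)/def2-SVP in the gas phase. In the low-mode treatment, that standard state comes with a 22.0 kcal/mol barrier above the reactant at its lowest located minimum, in free energy (low modes after Grimme, 1 M) at ωB97M-V/def2-TZVP//B3LYP-D3(BJ)/def2-SVP in the gas phase.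

What do other levels of theory make of the same structures? On the geometries optimised at B3LYP-D3(BJ)/def2-SVP, the saddle point's and those of the minima on both sides, the barrier in electronic energy above the reactant at its lowest located minimum in the gas phase comes to 19.0 kcal/mol at B3LYP-D3(BJ)/def2-SVP, 18.8 kcal/mol at B3LYP-D3(BJ)/6-31G(d), 22.0 kcal/mol at M06-2X/def2-TZVP, 21.3 kcal/mol at PBE0-D3(BJ)/def2-TZVP and 24.5 kcal/mol at ωB97M-V/def2-TZVP. Each of three can be held against the level that made the geometries. For the first comparison, from B3LYP-D3(BJ)/def2-SVP to B3LYP-D3(BJ)/6-31G(d)//B3LYP-D3(BJ)/def2-SVP the barrier, counted from the reactant at its lowest located minimum, moves by 0.2 kcal/mol, which counts as about the same; both barriers are in electronic energy in the gas phase. For the next, from B3LYP-D3(BJ)/def2-SVP to M06-2X/def2-TZVP//B3LYP-D3(BJ)/def2-SVP the barrier, counted from the reactant at its lowest located minimum, rises by 3.0 kcal/mol; both barriers are in electronic energy in the gas phase. For the third, from B3LYP-D3(BJ)/def2-SVP to PBE0-D3(BJ)/def2-TZVP//B3LYP-D3(BJ)/def2-SVP the barrier, counted from the reactant at its lowest located minimum, rises by 2.3 kcal/mol; both barriers are in electronic energy in the gas phase.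

Where does the path end, measured from the ring it left? The step shows a reaction energy between the minima at the two ends of the path, in electronic energy at B3LYP-D3(BJ)/def2-SVP in the gas phase that comes to -1.1 kcal/mol. The path ends on a reaction energy between the minima at the two ends of the path, in electronic energy at ωB97M-V/def2-TZVP//B3LYP-D3(BJ)/def2-SVP in the gas phase that comes to -2.1 kcal/mol.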